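`CC(C)/[CH:5]=[S+:8]/[O-:3].CO[C:6](C)=[CH2:2]`

Let us begin with what stays the same in both reactions. One partner is always `CC(C)/[CH:5]=[S+:8]/[O-:3]`: an isopropyl group on C5, C5 double-bonded to a positively charged S8, and S8 carrying the negatively charged O3. The other partner is always an alkene with a methylene end, C2, and an inner carbon, C6, that bears a methyl group. Here is the methoxy reaction as drawn: `CC(C)/[CH:5]=[S+:8]/[O-:3].CO[C:6](C)=[CH2:2]>>CO[C@@:6]1(C)[C@@H:5](C(C)C)[S:8][O:3][CH2:2]1`. We read two new bonds off it, C5-C6 and O3-C2, and a ring of five atoms closes: C5, S8, O3, C2 and C6. The ethyl reaction is drawn the same way, with the same atoms doing the same work, and gives `CC[C@@]1(C)COS[C@H]1C(C)C`.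

Now the one change. The alkene of the methoxy member is `[CH2:2]=[C:6](C)OC`, and that of the ethyl member is `[CH2:2]=[C:6](C)CC`. The varied group sits directly on C6, an atom of the new bond C5-C6. C2, the other alkene carbon, is the neighbour of the atom that bears it. Oxygen is attached to C6 in one member, carbon in the other. What does swapping this one group do to the barrier? And at the transition state, where does the swap show: on C6 alone, or also on C2 and in the new bonds?

We need a convention for the energies: the setting, unless another is named: electronic energy, ωB97M-V/def2-TZVP//B3LYP-D3(BJ)/def2-SVP, the gas phase, with a barrier measured from the separated molecules. From the methoxy member to the ethyl member the barrier in electronic energy above the separated molecules at ωB97M-V/def2-TZVP//B3LYP-D3(BJ)/def2-SVP in the gas phase goes down by 5.0 kcal/mol, from 29.1 kcal/mol to 24.1 kcal/mol. Beside this pair we can set a second one: the barrier in electronic energy above the separated molecules at B3LYP-D3(BJ)/def2-SVP in the gas phase for the methoxy member, 16.4 kcal/mol, is higher than that for the ethyl member, 12.5 kcal/mol.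

Now we look inside each transition state. Here by bond order is meant the Wiberg bond order in the IAO basis, by charge the IAO charge, at B3LYP-D3(BJ)/def2-SVP. The transition state is early in both members. The group stands on C6. The bond to ask about next is C5-C6, then O3-C2 at the methylene end of the alkene. How far has each come, and what charge sits on C5 and O3? The two members are about the same in the share of its change in bond order that C5-C6 has made, the share of its change in bond order that O3-C2 has made, the charge on C5 and the charge on O3, all at the transition state. C5-C6 and O3-C2 are about equally far along at the transition state of the ethyl member.

Where does each step end, once the ring is closed? The reaction energy in electronic energy between the separate, relaxed molecules of the two sides at ωB97M-V/def2-TZVP//B3LYP-D3(BJ)/def2-SVP in the gas phase for the ethyl member, -31.3 kcal/mol, is lower than that for the methoxy member, -26.5 kcal/mol.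

Back at the transition state, we turn to the atom that carries the varied group: what charge stands on C6 in each member? The charge on C6 at the transition state of the ethyl member, -0.01 e, is more negative than that at the transition state of the methoxy member, 0.17 e. And on C2, its neighbour at the methylene end, where O3-C2 forms? The charge on C2 at the transition state of the ethyl member, -0.19 e, is more positive than that at the transition state of the methoxy member, -0.24 e.

Does the charge on C2 go along with the barrier here?

In this pair the lower barrier in electronic energy above the separated molecules at ωB97M-V/def2-TZVP//B3LYP-D3(BJ)/def2-SVP in the gas phase goes with the less negative charge on C2 at the transition state.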